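`C=[CH:8][N+:9](=C)/C(O)=[C-:5]/C`

Which bonds have to be made and broken? C5-C8 forms and C8-N9 breaks in `C=[CH:8][N+:9](=C)/C(O)=[C-:5]/C>>C=[CH:8]/[C:5](C)=C(/O)[N:9]=C`. The class of this step gathers steps that start from one molecule, drawn from a public data set and recomputed at one level, in each of which, as here, a carbon-carbon bond forms and a carbon-nitrogen bond breaks. Of a structure only the changing bonds, and which of them have an atom in common, decide on membership; 10 non-hydrogen atoms is the largest member's size.

What is the reactant? It is a single neutral molecule that carries two formal charges, a positive one on N9 and a negative one on C5. N9 has three carbon neighbours: C8, a methylene carbon joined to it by a double bond, and the carbon that bears the hydroxyl group.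

What sits at the reacting carbons? C8 is the inner carbon of a vinyl group, with one hydrogen on it and a double bond to its terminal methylene. C5 carries a methyl group and is joined by a double bond to the hydroxyl-bearing carbon.

How are C5 and N9 related in the drawing? They share one neighbour, the hydroxyl-bearing carbon, which places two atoms between C5 and C8 in the reactant.

What is new in the product? The vinyl group now stands on C5 through the new bond C5-C8, and C5 is neutral, with the methyl group, the vinyl group and its double bond as its three links. N9 is now a neutral imine nitrogen with two neighbours, the methylene carbon and the hydroxyl-bearing carbon.

Measured from the minimum at the reactant end of the path, the two barriers share one level, B3LYP-D3(BJ)/def2-SVP in the gas phase, which also gave geometries and harmonic frequencies; in this class one molecule passes through the saddle point. To the electronic barrier is added the change in zero-point energy, the energy that a molecule's vibrations keep even at absolute zero. This step's barrier goes from 14.8 kcal/mol in electronic energy to 13.5 kcal/mol with zero-point energy: by -1.3 kcal/mol.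

Counted over 135 of the class's steps, the correction has a median of -1.7 kcal/mol; the middle four fifths reach from -2.8 kcal/mol to -1.0 kcal/mol; the step told here lies inside that range. On a further step of the class take 1.7 kcal/mol off the electronic barrier and keep a margin of 1.1 kcal/mol: that held in at least four of five counted steps. For this step the median correction gives 13.1 kcal/mol, the computed barrier 13.5 kcal/mol: a gap of 0.4 kcal/mol, inside the margin.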